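`COC(=O)C[N:3]=[N+:8]=[N-:2].CCS(=O)(=O)[C:4]#[N:1]`

The bonds that have to be made are N3-C4 and N2-N1, and the ones that have to be broken are none, in the reaction `COC(=O)C[N:3]=[N+:8]=[N-:2].CCS(=O)(=O)[C:4]#[N:1]>>CCS(=O)(=O)[c:4]1[n:3](CC(=O)OC)[n:8][n:2][n:1]1`. As drawn, from left to right, this step is a 1,3-dipolar cycloaddition of an organic azide to a cyano group. The left side holds two molecules. One is methyl azidoacetate, with an azide chain N3, N8, N2 in which N8 carries the formal positive charge and N2 the formal negative charge; N3 is the end that bears a methylene carbon, and that carbon is joined to the carbonyl carbon of a methyl ester. The other is ethanesulfonyl cyanide, whose cyano group is a triple bond between C4 and N1; C4 is joined to the sulfur of a sulfonyl group, and that sulfur carries two oxygens and an ethyl group. The right side holds one molecule, a tetrazole. Its ring has five atoms, four nitrogens and one carbon, and runs C4, N3, N8, N2, N1 and back to C4. The new bond N3-C4 joins one end of the azide chain to the carbon of the cyano group, and the new bond N2-N1 joins the other end to the nitrogen of that group. C4-N1 is a triple bond on the left and a ring bond on the right, and N8-N2 is a link of the azide chain on the left and a ring bond on the right. The formal charges of N8 and N2 are gone in the product. C4 carries the sulfonyl group as its ring substituent, and N3, its neighbour in the ring, carries the methylene carbon with its ester. Reaction energies are differences between the separate, relaxed molecules of the two sides; both levels are run on one set of geometries, from B3LYP-D3(BJ)/def2-SVP; the comparison is of electronic energies in the gas phase. At M06-2X/def2-TZVP this step's reaction energy is -40.5 kcal/mol; at ωB97M-V/def2-TZVP it is -43.4 kcal/mol, a shift of -2.9 kcal/mol. For this class (31 counted steps), the shift has a median of -3.2 kcal/mol, eight of ten from -4.2 kcal/mol to -2.4 kcal/mol; this step is among those counted and lies inside that span. Given a further step of the class, its reaction energy at M06-2X/def2-TZVP less 3.2 kcal/mol stands for the one at ωB97M-V/def2-TZVP, give or take 1.0 kcal/mol (how far that span reaches from its median); what the margin covers is the shift's spread among the counted steps, not the error of either level. On this step: -40.5 kcal/mol less 3.2 kcal/mol gives -43.7 kcal/mol; at ωB97M-V/def2-TZVP the calculation gives -43.4 kcal/mol, a gap of 0.3 kcal/mol, inside the margin; without the median shift the two values lie 2.9 kcal/mol apart.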